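`C/[CH:5]=[CH:2]/[CH2:9][O:3]/[CH:1]=[CH:6]\Br`

Bond bookkeeping to start: C6-C5 forms and O3-C9 breaks. Those are the only two bonds that appear or vanish between `C/[CH:5]=[CH:2]/[CH2:9][O:3]/[CH:1]=[CH:6]\Br` and `C[C@H:5]([CH:2]=[CH2:9])[C@H:6](Br)[CH:1]=[O:3]`. The other four bonds of the reacting set only change order. C1-O3 rises to a double bond, which gives the aldehyde. C9-C2 rises to a double bond, which gives the terminal vinyl group. C6-C1 drops to a single bond, and C2-C5 drops to a single bond. The bromine stays on C6 and the methyl group stays on C5, so the new bond joins two carbons that each become a stereocentre in the product.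

Shape: at the saddle point the reacting atoms C1, O3, C9, C2, C5 and C6 form a ring of six atoms, and the calculation has it as a boat.

Note to self on how the numbers were made. The saddle point and the minima on both sides were optimised at B3LYP-D3(BJ)/def2-SVP. The other levels are single points on those structures.

Questions I want answered. How high is the barrier at the level of the geometries? What do the other levels give for this same saddle point? By how much does each one differ from the geometry's own level, and in which direction?

Convention for what comes next: the level is B3LYP-D3(BJ)/def2-SVP in the gas phase and the energies are given in electronic energy, unless something else is named; a barrier is counted from the reactant at its lowest located minimum.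

Barriers, one sweep through the levels: keeping the structures of the saddle point and of the minima on both sides as B3LYP-D3(BJ)/def2-SVP gave them, the barrier in electronic energy above the reactant at its lowest located minimum in the gas phase is 28.1 kcal/mol at B3LYP-D3(BJ)/def2-SVP, 33.2 kcal/mol at B3LYP/def2-SVP, 26.7 kcal/mol at B3LYP-D3(BJ)/6-31G(d), 26.5 kcal/mol at B3LYP-D3(BJ)/def2-TZVP, 36.7 kcal/mol at M06-2X/6-31G(d) and 32.3 kcal/mol at PBE0-D3(BJ)/def2-SVP.

Reaction energies get their own paragraph. The level of the geometries yields a -17.4 kcal/mol reaction energy in electronic energy between the separate, relaxed molecules of the two sides at B3LYP-D3(BJ)/def2-SVP in the gas phase. With the D3 term left out, the result is a -13.6 kcal/mol reaction energy in electronic energy between the separate, relaxed molecules of the two sides at B3LYP/def2-SVP//B3LYP-D3(BJ)/def2-SVP in the gas phase. For the other two basis sets I have a -18.5 kcal/mol reaction energy in electronic energy between the separate, relaxed molecules of the two sides at B3LYP-D3(BJ)/6-31G(d)//B3LYP-D3(BJ)/def2-SVP in the gas phase and a -17.2 kcal/mol reaction energy in electronic energy between the separate, relaxed molecules of the two sides at B3LYP-D3(BJ)/def2-TZVP//B3LYP-D3(BJ)/def2-SVP in the gas phase. The remaining two levels come out as a -17.5 kcal/mol reaction energy in electronic energy between the separate, relaxed molecules of the two sides at M06-2X/6-31G(d)//B3LYP-D3(BJ)/def2-SVP in the gas phase and a -17.6 kcal/mol reaction energy in electronic energy between the separate, relaxed molecules of the two sides at PBE0-D3(BJ)/def2-SVP//B3LYP-D3(BJ)/def2-SVP in the gas phase.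

Now the shifts in the barrier, same order of levels. Set against B3LYP-D3(BJ)/def2-SVP, B3LYP/def2-SVP//B3LYP-D3(BJ)/def2-SVP raises the barrier, counted from the reactant at its lowest located minimum, by 5.1 kcal/mol, both in electronic energy in the gas phase. Set against B3LYP-D3(BJ)/def2-SVP, B3LYP-D3(BJ)/6-31G(d)//B3LYP-D3(BJ)/def2-SVP lowers the barrier, counted from the reactant at its lowest located minimum, by 1.5 kcal/mol, both in electronic energy in the gas phase. Set against B3LYP-D3(BJ)/def2-SVP, B3LYP-D3(BJ)/def2-TZVP//B3LYP-D3(BJ)/def2-SVP lowers the barrier, counted from the reactant at its lowest located minimum, by 1.6 kcal/mol, both in electronic energy in the gas phase. Set against B3LYP-D3(BJ)/def2-SVP, M06-2X/6-31G(d)//B3LYP-D3(BJ)/def2-SVP raises the barrier, counted from the reactant at its lowest located minimum, by 8.6 kcal/mol, both in electronic energy in the gas phase. Set against B3LYP-D3(BJ)/def2-SVP, PBE0-D3(BJ)/def2-SVP//B3LYP-D3(BJ)/def2-SVP raises the barrier, counted from the reactant at its lowest located minimum, by 4.1 kcal/mol, both in electronic energy in the gas phase.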